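`C[Si](C)(C)[C@:4]1(C)[CH:5]=[CH:6][C:1]1=O`

What happens to the barrier of this reaction when the trimethylsilyl group on C4 is swapped for a 4-pyridyl ring?

Let us begin with the drawing: `C[Si](C)(C)[C@:4]1(C)[CH:5]=[CH:6][C:1]1=O>>C[Si](C)(C)/[C:4](C)=[CH:5]\[CH:6]=[C:1]=O`. The reactant is a four-membered ring with a carbonyl group in it. C1 bears the carbonyl oxygen, and C5 and C6 are joined by the ring's double bond. C4 carries a methyl group and the group we vary, which is trimethylsilyl here. The other member has a 4-pyridyl ring in that place: `C[C@@:4]1(c2ccncc2)[CH:5]=[CH:6][C:1]1=O`. C4 is one end of C1-C4, the bond that breaks, so the change sits directly on an atom that loses a bond. As the chain opens, C5-C4 rises to a double bond, C6-C5 drops to a single bond, and C1-C6 rises to a double bond, which gives the ketene end.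

What might one foresee from these structures alone? The forecaster pictured the varied group turning inward toward the ketene end in both members. It reasoned, mistakenly, that a silyl group turning inward would repel the electron pair of the breaking bond, whereas such a group is known to accept density from that bond. It thought that a 4-pyridyl ring turning inward would draw density from that bond. The forecaster expected the 4-pyridyl member to have the lower barrier, and it guessed how wide the gap would be.

The level is ωB97M-V/def2-TZVP//B3LYP-D3(BJ)/def2-SVP in the gas phase and the energies are given in electronic energy, unless something else is named; a barrier is counted from the minimum at the reactant end of the path. The blind forecast that the 4-pyridyl member would have the lower barrier does not hold: the barrier in electronic energy above the minimum at the reactant end of the path at ωB97M-V/def2-TZVP//B3LYP-D3(BJ)/def2-SVP in the gas phase for the 4-pyridyl member, 27.5 kcal/mol, is higher than that for the trimethylsilyl member, 23.6 kcal/mol. On the size of the difference, the blind forecast of 6.0 kcal/mol for the gap by which the 4-pyridyl member would lie below the other, both barriers taken in electronic energy above the minimum at the reactant end of the path at ωB97M-V/def2-TZVP//B3LYP-D3(BJ)/def2-SVP in the gas phase, came out 9.9 kcal/mol too large. Taken from one member to the other, the calculation finds that the barrier in electronic energy above the minimum at the reactant end of the path at ωB97M-V/def2-TZVP//B3LYP-D3(BJ)/def2-SVP in the gas phase of the 4-pyridyl member lies 3.9 kcal/mol above that of the trimethylsilyl member.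

Now let us go to the transition states. The change sits on C4. The bond to ask about next is C1-C4. Bond orders are Wiberg bond orders in the IAO basis, at B3LYP-D3(BJ)/def2-SVP. For this breaking bond, the two members are about the same in the C1-C4 distance and the share of its change in bond order that C1-C4 has made, all at the transition state.

Then look at where the step ends. The reaction energy in electronic energy between the minima at the two ends of the path at ωB97M-V/def2-TZVP//B3LYP-D3(BJ)/def2-SVP in the gas phase for the trimethylsilyl member, 0.3 kcal/mol, is higher than that for the 4-pyridyl member, -3.7 kcal/mol.

One more pair of numbers lets you judge the barriers for yourself. The trimethylsilyl member has a 20.5 kcal/mol barrier in electronic energy above the minimum at the reactant end of the path at B3LYP-D3(BJ)/def2-SVP in the gas phase for the trimethylsilyl member. The 4-pyridyl member has a 23.4 kcal/mol barrier in electronic energy above the minimum at the reactant end of the path at B3LYP-D3(BJ)/def2-SVP in the gas phase for the 4-pyridyl member.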